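Start at the reactant end of the path, with every bond still as drawn, and keep the whole step in front of you: `C[C:6]#[N+:3][CH2-:4].C[C:9](C1CCC1)=[CH2:8]>>C[C:6]1=[N:3][CH2:4][CH2:8][C@@:9]1(C)C1CCC1`. The step drawn here, read from left to right, is a 1,3-dipolar cycloaddition of a nitrile ylide to an alkene.

Read the left side with me. In the first species, C6 carries a methyl group and is triply bonded to N3. You see N3 with the formal positive charge, and its other neighbour is C4, a methylene carbon with the formal negative charge. In the alkene, C9 carries a methyl group and a four-membered carbon ring, and a double bond joins it to C8, a methylene end.

Now read the right side. You find a new five-membered ring, and nitrogen is one of its members. Go round it with your finger: C6, N3, C4, C8, C9, and back to C6. Two bonds form, C6-C9 and C4-C8. C9-C8 drops to a single bond. N3 and C4 end with no formal charge. C6 keeps its methyl group and ends doubly bonded to N3. C9 ends with four different neighbours: its methyl group, the four-membered ring, C6 and C8. The four-membered ring stays as it is on both sides of the arrow.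

Two conventions for the walk along the path. What follows is electronic energy at B3LYP-D3(BJ)/def2-SVP in the gas phase, with each barrier counted from the complex of the two partners, wherever nothing else is named. Bond orders are Wiberg bond orders in the IAO basis and charges are IAO charges. The path has a single stage.

Where does the transition state lie? The transition state lies at 37% of the stretch of the path in which the bonds change. Now put your eye on the atoms C6, C9, C4 and C8 at that place: 37% of the way along the stretch of the path in which the bonds change, the electronic energy at B3LYP-D3(BJ)/def2-SVP in the gas phase lies 10.6 kcal/mol above the complex of the two partners; C6-C9 measures 2.42 Å (bond order 0.22), C4-C8 measures 2.50 Å (0.24).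

How high is the climb? The calculation gives a barrier of 10.6 kcal/mol at B3LYP-D3(BJ)/def2-SVP in the gas phase, in electronic energy, above the complex of the two partners. Beside that barrier stands a barrier of 12.6 kcal/mol at ωB97M-V/def2-TZVP//B3LYP-D3(BJ)/def2-SVP in the gas phase, in electronic energy, above the complex of the two partners.

How far have the bond changes come at the transition state? Judged by how far the bond changes have come at the transition state, 23% on average (under 40% early, over 60% late), the transition state is early; the per cent of the stretch says where it lies on the way, which is another measure.

Stay with C6-C9 and C4-C8 and move on along the path: 99% of the way along the stretch of the path in which the bonds change, the electronic energy at B3LYP-D3(BJ)/def2-SVP in the gas phase lies 48.6 kcal/mol below the complex of the two partners; C6-C9 measures 1.75 Å (bond order 0.87), C4-C8 measures 1.62 Å (0.97). In the calculation, the path goes on beyond the point at 99% of that stretch: the energy there is still 15.4 kcal/mol above the minimum at the product end of the path. The calculation assigns the step a reaction energy of -64.0 kcal/mol at B3LYP-D3(BJ)/def2-SVP in the gas phase, in electronic energy, between the minima at the two ends of the path. This step's reaction energy is better taken from ωB97M-V/def2-TZVP, which on the same geometries gives -72.2 kcal/mol.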